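I start with what is drawn. The reactant is `C[N:3]([C:8](=O)[OH:7])[C:5](N)=O`. N3 is the hub. It carries a methyl group, a carboxylic acid group and a carbamoyl group. C8 is the acid carbon, with a carbonyl oxygen and the hydroxyl oxygen O7. C5 is the carbamoyl carbon, with its own carbonyl oxygen and an amino group.

Now the products. One is `C[N:3]=[C:8]=O`, which keeps N3, the methyl group and C8. The other is `N[C:5](=O)[OH:7]`, which keeps C5, the amino group and O7. The hydroxyl group has changed carbons.

I list the bonds. C5-O7 forms. N3-C5 breaks. C8-O7 breaks. N3-C8 is drawn single in the reactant and rises to a double bond in the isocyanate. The reacting atoms N3, C5, O7 and C8 make a ring of four atoms at the transition state.

What would someone say from the structures alone? The forecaster reasoned that a ring this small makes the acyl exchange costly. It reasoned that the lone pair on N3 is shared with both carbonyl groups, so that pushing C8 toward the isocyanate should cost extra. The forecaster thought the amino group would support tetrahedral character at C5 poorly, so the attack of O7 on C5 was expected to be the demanding part. A costly climb was expected. On sequence, the forecaster pictured addition and then expulsion, so C5-O7 should change before N3-C5. The forecaster judged that making and breaking would both be under way at the saddle, so the transition state should be central. It reasoned that the path would divide into two stages, an addition and a fragmentation.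

Now I walk the path. I fix my conventions once: barriers are counted from the minimum at the reactant end of the path; unless something else is named they are given in electronic energy, in the gas phase, at B3LYP-D3(BJ)/def2-SVP. Also, bond orders are Wiberg bond orders in the IAO basis and charges are IAO charges.

I begin at the reactant end and look at how O7 stands toward C5 while it is still attached to C8: at 1% of the stretch of the path in which the bonds change the electronic energy at B3LYP-D3(BJ)/def2-SVP in the gas phase is 13.8 kcal/mol above the minimum at the reactant end of the path, with C5-O7 at 2.34 Å (bond order 0.02), N3-C5 at 1.46 Å (0.90), C8-O7 at 1.37 Å (0.99).

Next I want the top. I watch the same three bonds in the ring. Where is the top? I commit to it: the transition state comes at 62% of the stretch of the path in which the bonds change. The ring there is what I look at, and at 62% of the stretch of the path in which the bonds change the electronic energy at B3LYP-D3(BJ)/def2-SVP in the gas phase is 65.0 kcal/mol above the minimum at the reactant end of the path, with C5-O7 at 1.60 Å (bond order 0.62), N3-C5 at 1.77 Å (0.47), C8-O7 at 1.89 Å (0.35).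

The two bonds at C5 deserve a direct look, and at the transition state, C5-O7 and N3-C5 are about equally far along.

The climb is then a barrier in electronic energy above the minimum at the reactant end of the path at B3LYP-D3(BJ)/def2-SVP in the gas phase that comes to 65.0 kcal/mol. Beside it I set the second level, with a barrier in electronic energy above the minimum at the reactant end of the path at ωB97M-V/def2-TZVP//B3LYP-D3(BJ)/def2-SVP in the gas phase that comes to 64.4 kcal/mol.

Now the accounts. On the height: the blind forecast of 38.0 kcal/mol for the barrier in electronic energy above the minimum at the reactant end of the path at B3LYP-D3(BJ)/def2-SVP in the gas phase lies 27.0 kcal/mol under the calculated value. The blind forecast that the transition state would be central holds: judged by how far the bond changes have come, the transition state is central. As for the sequence at C5, the forecast that C5-O7 would change before N3-C5 along the path has the numbers leaning its way: the bond orders put C5-O7 slightly ahead at the transition state, though the lead is not large enough on every measure for a firm call. Regarding the shape of the path, the forecast that the path would run in two stages does not hold: the path runs in one stage.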